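When `Br[C:9]([CH:1]=[CH2:6])=[CH2:8]` meets `O=[N+]([O-])c1ccc(C[CH:5]=[O:3])cc1`, which of four ways of closing the ring has the smallest barrier, and can the calculation separate them at all?

What has to be known at the outset is which atoms can join. The aldehyde carbon C5 carries the oxygen O3, and the diene ends in C6 and C8, with the bromine on C9, the neighbour of C8. The endo para path, as drawn, runs `Br[C:9]([CH:1]=[CH2:6])=[CH2:8].O=[N+]([O-])c1ccc(C[CH:5]=[O:3])cc1>>O=[N+]([O-])c1ccc(C[C@@H:5]2[CH2:6][CH:1]=[C:9](Br)[CH2:8][O:3]2)cc1`.

Two bonds form on every path, and the pairing of the ends gives each path part of its name. On the para paths C6-C5 and C8-O3 form; on the meta paths C8-C5 and C6-O3 form. Both para paths lead to `O=[N+]([O-])c1ccc(C[C@@H:5]2[CH2:6][CH:1]=[C:9](Br)[CH2:8][O:3]2)cc1`, the endo meta path to `O=[N+]([O-])c1ccc(C[C@@H:5]2[CH2:8][C:9](Br)=[CH:1][CH2:6][O:3]2)cc1` and the exo meta path to `O=[N+]([O-])c1ccc(C[C@H:5]2[CH2:8][C:9](Br)=[CH:1][CH2:6][O:3]2)cc1`. The two meta products as drawn are mirror images, and each path gives both enantiomers of its product. The product ring has six atoms in every case: C5, O3 and the four diene carbons. In each product C5-O3 drops to a single bond and C1-C9 rises to a double bond, while C6-C1 and C8-C9 drop to single bonds. Each pairing then goes by a second name, endo or exo, with the same bonds, and at each transition state the reacting atoms form a ring of six atoms.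

Two things have to be known. How far has each new bond come at its transition state? And how high does each barrier stand?

By bond order is meant the Wiberg bond order in the IAO basis, at B3LYP-D3(BJ)/def2-SVP. Start with the endo para path, where C6-C5 has made 48% of its change in bond order at the transition state of the endo para path and C8-O3 has made 36% of its change in bond order. Next comes the endo meta path, which pairs the ends the other way: C8-C5 has made 50% of its change in bond order at the transition state of the endo meta path, and C6-O3 has made 33% of its change in bond order. The exo meta path has that same pair of new bonds, and here C8-C5 has made 49% of its change in bond order at the transition state of the exo meta path, while C6-O3 has made 33% of its change in bond order. The exo para path remains: C6-C5 has made 47% of its change in bond order at the transition state of the exo para path, and C8-O3 has made 37% of its change in bond order. What about each pair taken as one? On average the two forming bonds stand at 42% of their change in bond order at the transition state of the endo para path, and on average the two forming bonds stand at 42% of their change in bond order at the transition state of the endo meta path. For the exo paths, on average the two forming bonds stand at 41% of their change in bond order at the transition state of the exo meta path, and on average the two forming bonds stand at 42% of their change in bond order at the transition state of the exo para path.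

Now the second question. Here the level is ωB97M-V/def2-TZVP//B3LYP-D3(BJ)/def2-SVP in the gas phase, energies are told in electronic energy and a barrier is measured from the separated molecules, save where something else is named. Across the four transition states, in rising order of the barrier in electronic energy above the separated molecules at ωB97M-V/def2-TZVP//B3LYP-D3(BJ)/def2-SVP in the gas phase: the exo meta path, 23.0 kcal/mol, and the endo para path, 23.8 kcal/mol, and the endo meta path, 24.0 kcal/mol, about the same; the exo para path, 25.5 kcal/mol.

How does the endo para path stand against the exo meta path? The barrier in electronic energy above the separated molecules at ωB97M-V/def2-TZVP//B3LYP-D3(BJ)/def2-SVP in the gas phase of the endo para path and that of the exo meta path lie 0.8 kcal/mol apart, which counts as about the same. Can a verdict be given between these two? The exo meta path and the endo para path lie too close to name a winner. And the endo meta path beside the exo meta path? The barrier in electronic energy above the separated molecules at ωB97M-V/def2-TZVP//B3LYP-D3(BJ)/def2-SVP in the gas phase of the endo meta path and that of the exo meta path lie 0.9 kcal/mol apart, which counts as about the same. For the remaining pairing, the barrier in electronic energy above the separated molecules at ωB97M-V/def2-TZVP//B3LYP-D3(BJ)/def2-SVP in the gas phase of the exo para path lies 2.5 kcal/mol above that of the exo meta path. Over the series the calculation finds a range of 2.5 kcal/mol between the lowest and the highest value of the barrier in electronic energy above the separated molecules at ωB97M-V/def2-TZVP//B3LYP-D3(BJ)/def2-SVP in the gas phase in the series.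

What do the transition states show of their place on the path? The transition state is central in all four paths. On the meta paths, which of the two new bonds has come further? At the transition state of the endo meta path, C8-C5 is further along than C6-O3, and at the transition state of the exo meta path, C6-O3 is less advanced than C8-C5. How evenly do the two bonds form? The endo paths show a synchronicity of 0.86 at the transition state of the endo para path and a synchronicity of 0.79 at the transition state of the endo meta path. The exo paths show a synchronicity of 0.81 at the transition state of the exo meta path and a synchronicity of 0.89 at the transition state of the exo para path.

What remains to be known is the energy of each reaction from end to end. The calculation gives a reaction energy of -30.4 kcal/mol in electronic energy between the separate, relaxed molecules of the two sides at ωB97M-V/def2-TZVP//B3LYP-D3(BJ)/def2-SVP in the gas phase on the endo para path. Next comes a reaction energy of -29.1 kcal/mol in electronic energy between the separate, relaxed molecules of the two sides at ωB97M-V/def2-TZVP//B3LYP-D3(BJ)/def2-SVP in the gas phase on the endo meta path. Then comes a reaction energy of -30.5 kcal/mol in electronic energy between the separate, relaxed molecules of the two sides at ωB97M-V/def2-TZVP//B3LYP-D3(BJ)/def2-SVP in the gas phase on the exo meta path. The gap between the reaction energies of the two meta paths can only come from the conformers computed. The series closes with a reaction energy of -30.1 kcal/mol in electronic energy between the separate, relaxed molecules of the two sides at ωB97M-V/def2-TZVP//B3LYP-D3(BJ)/def2-SVP in the gas phase on the exo para path.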